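How high is the barrier when this cobalt hydride passes its hydrogen to the alkene it holds? Here is the step, from start to end: `[CoH:3]<-1(<-[P:4](C)(C)c2ccccc2)(<-[C-:5]#[O+])(<-[C-]#[O+])<-[CH2:1]=[CH:2]1[C@@H]1[C@@H](O)[C@@H](O)[C@@H](O1)n1cnc2c1nc(Cl)nc2NOC>>[Co:3](<-[C-:5]#[O+])(<-[P:4](C)(c1ccccc1)C)(<-[C-]#[O+])[CH2:1][CH2:2][C@@H]1[C@@H](O)[C@H]([C@@H](O1)n1c2c(nc1)c(NOC)nc(n2)Cl)O`. As drawn, the step is an insertion of an alkene into a cobalt-hydrogen bond that gives the linear alkyl. The ligands of Co3 at the start include dimethylphenylphosphine and two carbon monoxide ligands. The alkene is held side-on through C1 and C2, and H3 sits on Co3 as a hydride. C2 carries a sugar ring with hydroxyl groups, and that ring bears a purine with a chlorine and a methoxyamino group. Energies and coordinates are those of OrbMol v2, which is a neural network potential; OrbMol v2 was fitted to ωB97M-V/def2-TZVPD, and a small network taught at that level on similar steps corrected both geometries and energies. At the start the alkene is already lined up with the bond from Co3 to H3. At the start P4 stands opposite H3 on Co3, and at the end it still stands opposite H3.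

The forecaster saw the structures, the type of step, the method and a remark on the start, but no number. The forecaster took the phosphine opposite H3 for a good donor that loosened the cobalt-hydrogen bond, made H3 more hydridic and helped migration. It reasoned that the carbon monoxide ligands drew density from the metal, weakened back-donation into the alkene and left C1 and C2 more open to attack. It expected a tight, almost agostic saddle point and a low barrier, with cobalt keeping partial contact with H3, whose spherical orbital can bond in several directions at once. The forecaster judged that the main penalty lay in H3 having to reach C2, the substituted carbon, where the bulky sugar ring and its withdrawing oxygen and hydroxyl groups would lift the barrier a little above that of a plain terminal alkene. It reasoned that the distant purine would matter little in the gas phase, unless a hydroxyl group offered a small stabilising contact in the minimum. It pictured Co3-H3 stretched only a little beyond a normal hydride bond, with C2-H3 still long but clearly developing.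

Now to the calculation. Barriers count from the starting form, as gas-phase electronic energy. The hydride faces a climb of 3.0 kcal/mol to the saddle point. The barrier rests on one starting conformer. For the barrier the guess came to 7.0 kcal/mol, 4.0 kcal/mol too high. The end minus the start is -0.7 kcal/mol, too little to call one the lower. One barrier of the step, forward or back, lies near the method's error. C2-H3 forms, and Co3-H3 and Co3-C2 pass into an agostic contact.

Here are the lengths at the moving hydrogen, each set beside what the forecaster pictured. At the top C2-H3 is 1.62 Å, at the finish 1.20 Å. On C2-H3 at the saddle the forecaster gave 1.72 Å, which is 0.10 Å too long. At the outset Co3-H3 is 1.47 Å, at the top 1.49 Å, at the finish 1.66 Å. On Co3-H3 in the transition structure the forecaster said 1.53 Å, which is 0.04 Å too long. Co3-C2 is 2.18 Å at the outset, 2.12 Å at the top and 2.16 Å at the finish. At the end H3 and C2 are held by Co3 in an agostic contact, which the drawing leaves out.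

Next come the other bonds around the metal and the alkene. Co3-C1 is 2.06 Å at the top and 1.96 Å at the finish. C2-C1 comes to 1.40 Å at the top, against 1.37 Å at the outset and 1.49 Å at the finish. Co3-P4 measures 2.18 Å at the top, against 2.21 Å at the outset and 2.13 Å at the finish. Co3-C5 moves from 1.76 Å at the outset to 1.78 Å at the top and to 1.82 Å at the finish.

Finally, here are some notes for your file. One arrangement of the ligands was computed. The complex was taken as a singlet throughout. Zero-point energy is missing from the electronic energies, while a hydrogen moves in this step. No other reactive group of the molecule was tested. Only this one step of the cycle was computed. The drawing fixed which carbon ends on cobalt, and the calculation did not choose it.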